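`N#Cc1ccc([C:11]2=[CH:4][C@@H:8]3[CH:5]=[CH:6][C@H:10]2[CH2:9][CH2:1]3)cc1`

The bonds that have to be broken are C8-C1 and C10-C9, in the reaction `N#Cc1ccc([C:11]2=[CH:4][C@@H:8]3[CH:5]=[CH:6][C@H:10]2[CH2:9][CH2:1]3)cc1>>N#Cc1ccc(-[c:11]2[cH:4][cH:8][cH:5][cH:6][cH:10]2)cc1.[CH2:9]=[CH2:1]`. As drawn, from left to right, this step is a retro-Diels-Alder loss of an alkene from a bicyclooctadiene to an arene.

The reactant `N#Cc1ccc([C:11]2=[CH:4][C@@H:8]3[CH:5]=[CH:6][C@H:10]2[CH2:9][CH2:1]3)cc1` has two bridgehead atoms, C8 and C10, each bearing one hydrogen. Three bridges of two carbons join them. One holds C4 and C11, drawn with a double bond between them. Another holds C5 and C6, also drawn with a double bond. The remaining one holds C1 and C9, two methylene carbons linked by a single bond. Any two of these bridges, with the bridgeheads, make a six-membered ring, so the skeleton holds three such rings. The one substituent stands on C11: a phenyl ring with a cyano group para to C11. C4, C5 and C6 each bear one hydrogen, while C1 and C9 bear two each and no substituent. C11 is bonded to C10, the bridgehead that also holds C9; C4 is bonded to C8, the bridgehead that also holds C1.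

No bond forms between atoms that are unbonded in the reactant. Two bonds break, C8-C1 and C10-C9. C9-C1 rises to a double bond, and these two carbons end as ethene, `C=C`, each with its two hydrogens. In the ring of C4, C11, C10, C6, C5 and C8, the bonds C8-C4, C8-C5, C11-C10 and C10-C6 gain double-bond character, while C4-C11 and C6-C5, drawn double in the reactant, give up part of theirs. What is new in the product `N#Cc1ccc(-[c:11]2[cH:4][cH:8][cH:5][cH:6][cH:10]2)cc1` is a benzene ring made of those six carbons, with the cyanophenyl group on C11 and one hydrogen on each of the other five.

B3LYP-D3(BJ)/def2-SVP, gas phase, for energies, geometries and harmonic frequencies alike; in this class one molecule passes through the saddle point, and both barriers count from the reactant at its lowest located minimum. Added here is the change in zero-point energy, the energy that a molecule's vibrations keep even at absolute zero. In electronic energy 29.3 kcal/mol, with zero-point energy 26.6 kcal/mol: this reaction's correction comes to -2.7 kcal/mol. Over 113 counted reactions of the class: a median of -2.7 kcal/mol, -3.0 kcal/mol to -2.5 kcal/mol for four in five. For a further reaction of the class: its electronic barrier less 2.7 kcal/mol, margin 0.3 kcal/mol: enough in at least four of five counted reactions. 29.3 kcal/mol less 2.7 kcal/mol leaves 26.6 kcal/mol; computed: 26.6 kcal/mol; the gap, 0.0 kcal/mol, lies inside the margin.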